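A: Take the chloro member, `[CH2:4]=[C:5](Cl)[CH2:6][O:1][C:8](=[CH2:2])OC`. C8 bears a methoxy group and O1, and it carries a double bond to the methylene end C2. O1 links C8 to the methylene C6. C6 is bonded to C5, which bears the chlorine and a double bond to the methylene end C4.

B: And what has to happen to those atoms?

A: The step is `CO[C:8]([O:1][CH2:6][C:5](Cl)=[CH2:4])=[CH2:2]>>CO[C:8](=[O:1])[CH2:2][CH2:4][C:5](Cl)=[CH2:6]`. C2-C4 forms and O1-C6 breaks in the same step. C8-O1 rises to a double bond and C6-C5 rises to a double bond, while C2-C8 drops to a single bond and C5-C4 drops to a single bond. The reacting atoms O1, C8, C2, C4, C5 and C6 form a ring of six atoms at the transition state. In the chloro member that ring is a chair.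

B: What differs from member to member?

A: The group on C5 and nothing else. It is trifluoromethyl in `[CH2:2]=[C:8](OC)[O:1][CH2:6][C:5](=[CH2:4])C(F)(F)F`, ethyl in `[CH2:4]=[C:5](CC)[CH2:6][O:1][C:8](=[CH2:2])OC`, cyano in `[CH2:4]=[C:5](C#N)[CH2:6][O:1][C:8](=[CH2:2])OC` and isopropyl in `[CH2:2]=[C:8](OC)[O:1][CH2:6][C:5](=[CH2:4])C(C)C`. C5 stands between C4, an end of the new bond, and C6, an end of the bond that breaks. Four of the groups are joined to C5 through carbon, and the chloro group is joined through chlorine. The ethyl and isopropyl groups hold only carbon and hydrogen. The cyano group carries nitrogen on its carbon, and the trifluoromethyl group carries three fluorines on its carbon.

B: From the drawings alone, what order of barriers would one expect?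

A: The forecaster pictured the C4-C5-C6 unit as partly radical-like and partly cation-like at the transition state. The forecaster expected that the cyano group would conjugate with that unit and give the lowest barrier. The chloro group should help through lone-pair donation, and it should help less than the cyano group. Ethyl and isopropyl should give slight stabilization as ordinary alkyl groups, and the forecaster expected that isopropyl would sit just above ethyl. The trifluoromethyl group should withdraw electron density from C5, and that withdrawal should be mildly destabilizing and give the highest barrier of the set.

B: What does the calculation say on the barriers?

A: What follows is electronic energy at ωB97M-V/def2-TZVP on geometries from B3LYP-D3(BJ)/def2-SVP in the gas phase wherever nothing else is named, with each barrier counted from the reactant at its lowest located minimum. The blind forecast that the barriers would rise in the order the cyano member, the chloro member, the ethyl member, the isopropyl member and the trifluoromethyl member does not hold: in rising order of the barrier in electronic energy above the reactant at its lowest located minimum at ωB97M-V/def2-TZVP//B3LYP-D3(BJ)/def2-SVP in the gas phase: the cyano member, 20.9 kcal/mol; the trifluoromethyl member, 22.5 kcal/mol; the ethyl member, 25.2 kcal/mol, and the chloro member, 25.4 kcal/mol, and the isopropyl member, 26.0 kcal/mol, about the same.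

B: How wide is the spread?

A: The series spans a range of 5.1 kcal/mol between the lowest and the highest value of the barrier in electronic energy above the reactant at its lowest located minimum at ωB97M-V/def2-TZVP//B3LYP-D3(BJ)/def2-SVP in the gas phase in the series. Beside it stands a range of 3.4 kcal/mol between the lowest and the highest value of the barrier in electronic energy above the reactant at its lowest located minimum at B3LYP-D3(BJ)/def2-SVP in the gas phase in the series.

B: How far have the bonds come at the transition state?

A: By bond order is meant the Wiberg bond order in the IAO basis, by charge the IAO charge, at B3LYP-D3(BJ)/def2-SVP. The transition state is early in all five members. C2-C4 stands at 30% of its change in bond order at the transition state of the chloro member, and O1-C6 stands at 43% of its change in bond order. C2-C4 stands at 33% of its change in bond order at the transition state of the trifluoromethyl member, and O1-C6 stands at 38% of its change in bond order. C2-C4 stands at 26% of its change in bond order at the transition state of the ethyl member, and O1-C6 stands at 47% of its change in bond order. C2-C4 stands at 36% of its change in bond order at the transition state of the cyano member, and O1-C6 stands at 35% of its change in bond order. C2-C4 stands at 26% of its change in bond order at the transition state of the isopropyl member, and O1-C6 stands at 47% of its change in bond order.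

B: And within a single member?

A: At the transition state of the cyano member, C2-C4 and O1-C6 are about equally far along. At the transition state of the ethyl member, O1-C6 is further along than C2-C4, and O1-C6 is further along than C2-C4 at the transition state of the isopropyl member.

B: Does the share of its change in bond order that C2-C4 has made go along with the barrier?

A: Among the five members, in every pair that differs in both, the lower barrier in electronic energy above the reactant at its lowest located minimum at ωB97M-V/def2-TZVP//B3LYP-D3(BJ)/def2-SVP in the gas phase goes with the larger share of its change in bond order that C2-C4 has made at the transition state; in two further pairs the barrier differs though that share does not. The next bond is O1-C6.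

B: Does the share of its change in O1-C6 go along with the barrier?

A: Among the five members, in every pair that differs in both, the lower barrier in electronic energy above the reactant at its lowest located minimum at ωB97M-V/def2-TZVP//B3LYP-D3(BJ)/def2-SVP in the gas phase goes with the smaller share of its change in bond order that O1-C6 has made at the transition state; in two further pairs the barrier differs though that share does not. Now the reaction energies. The calculation assigns a reaction energy for the chloro member of -37.6 kcal/mol in electronic energy between the separate, relaxed molecules of the two sides at ωB97M-V/def2-TZVP//B3LYP-D3(BJ)/def2-SVP in the gas phase. Next stands a reaction energy for the trifluoromethyl member of -37.6 kcal/mol in electronic energy between the separate, relaxed molecules of the two sides at ωB97M-V/def2-TZVP//B3LYP-D3(BJ)/def2-SVP in the gas phase. Beside these comes a reaction energy for the ethyl member of -36.9 kcal/mol in electronic energy between the separate, relaxed molecules of the two sides at ωB97M-V/def2-TZVP//B3LYP-D3(BJ)/def2-SVP in the gas phase.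

B: And the remaining two?

A: One is a reaction energy for the cyano member of -38.7 kcal/mol in electronic energy between the separate, relaxed molecules of the two sides at ωB97M-V/def2-TZVP//B3LYP-D3(BJ)/def2-SVP in the gas phase. The other is a reaction energy for the isopropyl member of -35.9 kcal/mol in electronic energy between the separate, relaxed molecules of the two sides at ωB97M-V/def2-TZVP//B3LYP-D3(BJ)/def2-SVP in the gas phase.

B: Does the reaction energy go along with the barrier here?

A: Among the five members, in every pair that differs in both, the lower barrier in electronic energy above the reactant at its lowest located minimum at ωB97M-V/def2-TZVP//B3LYP-D3(BJ)/def2-SVP in the gas phase goes with the lower reaction energy between the separate, relaxed molecules of the two sides; in two further pairs the barrier differs though the reaction energy does not.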